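How high is the barrier for `N#Cc1cccc(-c2ccc[c:5]([N+:8]#[C-:2])c2)c1>>N#Cc1cccc(-c2ccc[c:5]([C:2]#[N:8])c2)c1`, and how much does that number depend on the level of theory?

Let us begin with the bonds: C5-C2 forms and C5-N8 breaks. On the left, ring carbon C5 is bonded to N8, and N8 is bonded to the terminal C2. N8 carries a formal plus charge and C2 a formal minus charge. On the right, C5 is bonded to C2, N8 is the terminal atom, and neither carries a formal charge. C2 and N8 are joined by a triple bond in both drawings. The molecule has two six-membered rings joined by a single bond, and the second ring carries a cyano group that is the same on both sides. The product therefore has two cyano groups.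

The step drawn here, read from left to right, is a rearrangement of an isocyanide to a nitrile.

The saddle point and the minima on both sides were optimised at B3LYP-D3(BJ)/def2-SVP. Every other level here is a single point on those geometries. That leaves three questions for you to keep in mind. What does each change of level do to the barrier? How high is the barrier at each level? And what is the reaction energy at each one?

Before any energy, we need the convention: barriers are counted from the reactant at its lowest located minimum; unless something else is named they are given in electronic energy, in the gas phase, at B3LYP-D3(BJ)/def2-SVP.

Take the shifts one at a time. At B3LYP-D3(BJ)/def2-SVP, in electronic energy, the D3(BJ) dispersion term moves the barrier, counted from the reactant at its lowest located minimum, by 0.3 kcal/mol, which counts as about the same. Next comes a change of basis set alone: in electronic energy in the gas phase, the change from B3LYP-D3(BJ)/def2-SVP to B3LYP-D3(BJ)/def2-TZVP//B3LYP-D3(BJ)/def2-SVP lowers the barrier, counted from the reactant at its lowest located minimum, by 2.8 kcal/mol. Two further levels share one functional and differ in basis set. With the first of these, in electronic energy in the gas phase, the change from B3LYP-D3(BJ)/def2-SVP to M06-2X/6-311+G(d,p)//B3LYP-D3(BJ)/def2-SVP lowers the barrier, counted from the reactant at its lowest located minimum, by 4.9 kcal/mol. With the second, in electronic energy in the gas phase, the change from B3LYP-D3(BJ)/def2-SVP to M06-2X/def2-TZVP//B3LYP-D3(BJ)/def2-SVP lowers the barrier, counted from the reactant at its lowest located minimum, by 4.2 kcal/mol. The last level brings in a third functional: in electronic energy in the gas phase, the change from B3LYP-D3(BJ)/def2-SVP to PBE0-D3(BJ)/def2-TZVP//B3LYP-D3(BJ)/def2-SVP lowers the barrier, counted from the reactant at its lowest located minimum, by 4.3 kcal/mol.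

Now for the heights themselves, in the same order: the barrier in electronic energy above the reactant at its lowest located minimum in the gas phase, always with the saddle point and the minima on both sides as optimised at B3LYP-D3(BJ)/def2-SVP, comes to 42.2 kcal/mol at B3LYP-D3(BJ)/def2-SVP, 42.0 kcal/mol at B3LYP/def2-SVP, 39.4 kcal/mol at B3LYP-D3(BJ)/def2-TZVP, 37.4 kcal/mol at M06-2X/6-311+G(d,p), 38.0 kcal/mol at M06-2X/def2-TZVP and 37.9 kcal/mol at PBE0-D3(BJ)/def2-TZVP.

That leaves the two ends of the step, and the same order of levels serves again. The calculation has a reaction energy of -19.1 kcal/mol in electronic energy between the separate, relaxed molecules of the two sides at B3LYP-D3(BJ)/def2-SVP in the gas phase, and beside it stands a reaction energy of -19.3 kcal/mol in electronic energy between the separate, relaxed molecules of the two sides at B3LYP/def2-SVP//B3LYP-D3(BJ)/def2-SVP in the gas phase. The change of basis set brings a reaction energy of -20.8 kcal/mol in electronic energy between the separate, relaxed molecules of the two sides at B3LYP-D3(BJ)/def2-TZVP//B3LYP-D3(BJ)/def2-SVP in the gas phase. The pair of levels that share a functional gives a reaction energy of -19.6 kcal/mol in electronic energy between the separate, relaxed molecules of the two sides at M06-2X/6-311+G(d,p)//B3LYP-D3(BJ)/def2-SVP in the gas phase and a reaction energy of -19.1 kcal/mol in electronic energy between the separate, relaxed molecules of the two sides at M06-2X/def2-TZVP//B3LYP-D3(BJ)/def2-SVP in the gas phase. The third functional gives a reaction energy of -21.1 kcal/mol in electronic energy between the separate, relaxed molecules of the two sides at PBE0-D3(BJ)/def2-TZVP//B3LYP-D3(BJ)/def2-SVP in the gas phase.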